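`O=[C:3]=[CH:7]Br.CC(C)(C)OC[CH:6]=[O:4]`

The question is this: what does the group on C7 of a ketene do to the barrier of its addition to an aldehyde, and which other quantity goes along with that barrier across the four members?

Read the structures first. The aldehyde `CC(C)(C)OC[CH:6]=[O:4]` is the same in every member. Its carbonyl carbon C6 bears a hydrogen and a methylene group, and that methylene group carries the oxygen of a tert-butyl ether. Its carbonyl oxygen is O4. The ketene partner is what differs. In each ketene, C3 is the central carbon, double-bonded to an oxygen and to C7. C7 is the terminal carbon and bears one hydrogen and the group that varies. That group sits directly on a reacting atom, one bond away from C3.

The bromo member starts from `O=[C:3]=[CH:7]Br`, the chloro member from `O=[C:3]=[CH:7]Cl`, the methyl member from `C[CH:7]=[C:3]=O` and the fluoro member from `O=[C:3]=[CH:7]F`. Three of the four carry a halogen atom bonded straight to C7, and those three differ only in which halogen it is. The methyl member carries a carbon on C7 in that place, with three hydrogens on it.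

All four reactions make the same bonds. The bromo member serves as the example: `O=[C:3]=[CH:7]Br.CC(C)(C)OC[CH:6]=[O:4]>>CC(C)(C)OC[C@@H:6]1[C@H:7](Br)[C:3](=O)[O:4]1`. Its product `CC(C)(C)OC[C@H:6]1[O:4][C:3](=O)[C@H:7]1Br` holds a four-membered ring. The ring atoms are C3, O4, C6 and C7. Two bonds form, C7-C6 and C3-O4. C7-C3 drops to a single bond, and C6-O4 drops to a single bond. C3 keeps its double bond to the former ketene oxygen, which now stands outside the ring. The varied group stays on C7, and the methylene group with its ether stays on C6.

From the drawn structures, the forecaster reasoned that the aldehyde oxygen would attack the central carbon C3 and that C7 would take up negative charge. The forecaster argued that the ranking would rest entirely on the group on C7, since the aldehyde partner would be the same throughout. The methyl group should give the highest barrier of the four. The forecaster reasoned that this group would release electron density and would destabilise the negative charge on C7. The forecaster thought that all three halogens would withdraw electron density and would make C3 a better electrophile. Each halogen should therefore give a barrier below that of the methyl group. The forecaster expected that bromine would give the lowest barrier, because it would be the most polarisable halogen and the weakest lone-pair donor. Chlorine should sit just above bromine, since it would be slightly less polarisable and would donate a little more. Fluorine should be the least activating halogen. The forecaster reasoned that its tight lone pairs would repel the charge on C7 and would donate strongly into the ketene.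

For the energies that come next, the level is ωB97M-V/def2-TZVP//B3LYP-D3(BJ)/def2-SVP in the gas phase and the energies are given in electronic energy, unless something else is named; a barrier is counted from the separated molecules. The blind forecast that the barriers would rise in the order the bromo member, the chloro member, the fluoro member and the methyl member does not hold: in rising order of the barrier in electronic energy above the separated molecules at ωB97M-V/def2-TZVP//B3LYP-D3(BJ)/def2-SVP in the gas phase: the fluoro member, 10.9 kcal/mol; the bromo member, 17.6 kcal/mol; the chloro member, 19.4 kcal/mol; the methyl member, 21.8 kcal/mol. The series spans a range of 10.9 kcal/mol between the lowest and the highest value of the barrier in electronic energy above the separated molecules at ωB97M-V/def2-TZVP//B3LYP-D3(BJ)/def2-SVP in the gas phase in the series.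

The geometry optimisation has energies of its own. The chloro member there has a barrier for the chloro member of 12.9 kcal/mol in electronic energy above the separated molecules at B3LYP-D3(BJ)/def2-SVP in the gas phase. The bromo member there has a barrier for the bromo member of 13.6 kcal/mol in electronic energy above the separated molecules at B3LYP-D3(BJ)/def2-SVP in the gas phase. Across the four, that optimisation spans a range of 11.7 kcal/mol between the lowest and the highest value of the barrier in electronic energy above the separated molecules at B3LYP-D3(BJ)/def2-SVP in the gas phase in the series.

Now the reaction energies of the four members. In rising order of the reaction energy in electronic energy between the separate, relaxed molecules of the two sides at ωB97M-V/def2-TZVP//B3LYP-D3(BJ)/def2-SVP in the gas phase: the fluoro member, -46.8 kcal/mol; the chloro member, -39.7 kcal/mol; the bromo member, -38.3 kcal/mol; the methyl member, -36.3 kcal/mol. Does the reaction energy go along with the barrier here? Among the four members, in five of the six pairs that differ in both, the lower barrier in electronic energy above the separated molecules at ωB97M-V/def2-TZVP//B3LYP-D3(BJ)/def2-SVP in the gas phase goes with the lower reaction energy between the separate, relaxed molecules of the two sides, in the other one with the higher.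

The next quantity is the geometry of the two new bonds at the transition state. For the new bond to the aldehyde carbon, in rising order of the length of C7-C6 at the transition state: the bromo member, 2.26 Å, and the methyl member, 2.28 Å, about the same; the fluoro member, 2.32 Å; the chloro member, 2.51 Å. For the new bond to the aldehyde oxygen, in rising order of the length of C3-O4 at the transition state: the chloro member, 1.62 Å; the methyl member, 1.82 Å, and the bromo member, 1.83 Å, about the same; the fluoro member, 1.88 Å. Does the C3-O4 distance go along with the barrier here? Among the four members, in four of the five pairs that differ in both, the lower barrier in electronic energy above the separated molecules at ωB97M-V/def2-TZVP//B3LYP-D3(BJ)/def2-SVP in the gas phase goes with the longer C3-O4 distance at the transition state, in the other one with the shorter; in one further pair the barrier differs though that distance does not.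

For how far the bonds have come and for the charges, charges are IAO charges and bond orders are Wiberg bond orders in the IAO basis, at B3LYP-D3(BJ)/def2-SVP. The transition state of the bromo member is early, the transition state of the methyl member is early and the transition state of the fluoro member is early. The transition state of the chloro member is central, and at the transition state of the chloro member, C7-C6 is less advanced than C3-O4.

The charges on the aldehyde atoms come next. In rising order of the charge on O4 at the transition state: the methyl member, -0.43 e, and the bromo member, -0.41 e, and the fluoro member, -0.41 e, about the same; the chloro member, -0.29 e. For its neighbour in the carbonyl group, in rising order of the charge on C6 at the transition state: the chloro member, 0.20 e; the fluoro member, 0.24 e, and the methyl member, 0.24 e, and the bromo member, 0.25 e, about the same.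

On the ketene side, the optimised structures have C7 with a charge of -0.37 e at the transition state of the bromo member, C7 with a charge of -0.35 e at the transition state of the chloro member and C7 with a charge of -0.27 e at the transition state of the methyl member. Beside them stands C7 with a charge of -0.02 e at the transition state of the fluoro member. Does the charge on C7 go along with the barrier here? Among the four members, in three of the five pairs that differ in both, the lower barrier in electronic energy above the separated molecules at ωB97M-V/def2-TZVP//B3LYP-D3(BJ)/def2-SVP in the gas phase goes with the less negative charge on C7 at the transition state, in the other two with the more negative: the two do not go one way together; in one further pair the barrier differs though that charge does not.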